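Each partner here is a ketene with one halogen on its outer carbon: fluorine in one, bromine in the other, and a hydrogen on that same carbon in each. The reaction as drawn is `O=[C:6]=[CH:4]F.BrC=[C:2]=[O:7]>>O=[C:6]1[C@H:4](F)/[C:2](=C/Br)[O:7]1`. As drawn, from left to right, this step is a [2+2] cycloaddition of two ketenes to a 4-alkylidene beta-lactone (the diketene type).

In the fluorine-bearing ketene, C4 carries the fluorine and the hydrogen and is joined by a double bond to C6, the central ketene carbon. C6 holds its own oxygen by a second double bond. That oxygen has no label, and as drawn it stays a carbonyl oxygen on C6. In the bromine-bearing ketene the central carbon is C2, double-bonded on one side to O7 and on the other to the carbon that carries the bromine and a hydrogen. That outer carbon has no label either, and its double bond to C2 stands on both sides of the arrow.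

Now the bonds. C4-C2 forms, joining the fluorine-bearing carbon of one ketene to the central carbon of the other. C6-O7 forms, joining the central carbon of the fluorine-bearing ketene to the oxygen of the bromine-bearing one. C4-C6 drops to a single bond, and C2-O7 drops to a single bond.

What is new in the product is a four-membered ring of C6, C4, C2 and O7. C4 keeps its fluorine and hydrogen and is drawn with a defined configuration. C6 keeps its carbonyl oxygen and now bears O7 as well. C2 now bears C4 and O7 in the ring, and its double bond to the bromine-carrying carbon stands outside the ring.

The geometries come from B3LYP-D3(BJ)/def2-SVP; the barriers, electronic energies in the gas phase, count from the separated molecules. From M06-2X/def2-TZVP to ωB97M-V/def2-TZVP this step's barrier goes from 10.4 kcal/mol to 10.5 kcal/mol: by +0.1 kcal/mol. Its class, 266 steps computed alike, has a median of -0.9 kcal/mol for that change, with eight of ten from -1.8 kcal/mol to -0.3 kcal/mol: this step lies over the upper end of that span. The barrier at M06-2X/def2-TZVP with the class's median added came within 0.9 kcal/mol of the barrier at ωB97M-V/def2-TZVP in eight of ten or more of these steps: allow for as much on a next step of the class. On this step itself 10.4 kcal/mol with the median added gives 9.5 kcal/mol, 1.0 kcal/mol from the 10.5 kcal/mol at ωB97M-V/def2-TZVP: outside that allowance.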